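Which bonds have to be made, and which broken, when `[CH:3]#[N+:9][O-:8].COC(=O)[C:7]#[N:2]>>COC(=O)[c:7]1[o:8][n:9][cH:3][n:2]1` runs as drawn?

As drawn, from left to right, this step is a 1,3-dipolar cycloaddition of a nitrile oxide to a cyano group. Two new bonds have to be made, C3-N2 and O8-C7, and none is drawn as breaking. In the nitrile oxide, C3 carries one hydrogen and a triple bond to N9. N9 bears a positive formal charge, and O8, singly bound to N9, bears a negative one. In its partner, C7 is triple-bonded to N2 and attached to the carbonyl carbon of a methyl ester group. In the product, C3-N9 and N2-C7 are drawn as double bonds and the formal charges are gone. C7, O8, N9, C3 and N2 make up a five-membered ring, and C7 carries the ester group.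

The zero of every barrier is the separated molecules; the level is B3LYP-D3(BJ)/def2-SVP throughout, and the kind of energy is electronic; nothing was optimised in a solvent model: the gas-phase geometries are kept, and the energy in such a model is computed on them as they are. This step's barrier is 10.4 kcal/mol in the gas phase and 11.9 kcal/mol in a conductor-like polarizable continuum model of toluene, and the shift is +1.5 kcal/mol. Taking the 66 counted steps of the class together, the shift of the barrier has +2.0 kcal/mol as its median and +1.4 kcal/mol to +2.7 kcal/mol as the span of eight in ten; this step is one of the counted; it lies within that span. Turning to a further step of this class, the estimate of the barrier in the conductor-like model of toluene is the value in the gas phase plus 2.0 kcal/mol, in most cases within 0.7 kcal/mol, the span's greatest distance from the median; the margin speaks of the shift alone and leaves open whether the continuum model is right. On the present step 10.4 kcal/mol plus 2.0 kcal/mol comes out at 12.4 kcal/mol, while the conductor-like model of toluene gives 11.9 kcal/mol; the gap, 0.5 kcal/mol, lies inside the margin; without the 2.0 kcal/mol of the rule the gap is 1.5 kcal/mol.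

How often such an estimate holds was counted on some computed cases of the class; for further cases it may hold less often.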